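The reaction as drawn is `FC(F)(F)[C:7]#[N+:3][S-:1].CC[C:6](C1CC1)=[O:5]>>CC[C@:6]1(C2CC2)[S:1][N:3]=[C:7](C(F)(F)F)[O:5]1`. On the left, a trifluoromethyl group sits on C7, which is joined to N3, and N3 is joined to the terminal S1; N3 bears the formal positive charge and S1 the formal negative one. In the ketone, C6 carries an ethyl group and a cyclopropyl group beside its double bond to O5. The product holds a five-membered ring. Two bonds form, C7-O5 and S1-C6. O5-C6 drops to a single bond, and C7-N3, drawn triple on the left, is drawn double on the right. C6 then bears the ethyl group, the cyclopropyl group, S1 and O5, and C7 keeps the trifluoromethyl group.

The step drawn here, read from left to right, is a 1,3-dipolar cycloaddition of a nitrile sulfide to a carbonyl group. How high is the barrier of this step, in which kind of energy, and counted from where?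

Barriers are counted from the separated molecules; unless something else is named they are given in electronic energy, in the gas phase, at ωB97M-V/def2-TZVP//B3LYP-D3(BJ)/def2-SVP. The calculation finds a barrier of 6.6 kcal/mol in electronic energy above the separated molecules at ωB97M-V/def2-TZVP//B3LYP-D3(BJ)/def2-SVP in the gas phase. Zero-point energy is the vibrational energy that a molecule keeps even in its lowest vibrational state. With that term, the saddle point stands at a barrier of 7.6 kcal/mol in electronic energy with zero-point energy above the separated molecules at ωB97M-V/def2-TZVP//B3LYP-D3(BJ)/def2-SVP in the gas phase. Enthalpy is the next kind of energy, and it yields a barrier of 7.2 kcal/mol in enthalpy above the separated molecules at ωB97M-V/def2-TZVP//B3LYP-D3(BJ)/def2-SVP in the gas phase. The free energy comes next, in its harmonic form, with a barrier of 20.9 kcal/mol in free energy (harmonic, 1 atm) above the separated molecules at ωB97M-V/def2-TZVP//B3LYP-D3(BJ)/def2-SVP in the gas phase. The treatment of the low modes is a further choice, and it yields a barrier of 21.1 kcal/mol in free energy (low modes after Grimme, 1 atm) above the separated molecules at ωB97M-V/def2-TZVP//B3LYP-D3(BJ)/def2-SVP in the gas phase. The standard state is the last choice on this route. The harmonic free energy then comes to a barrier of 19.0 kcal/mol in free energy (harmonic, 1 M) above the separated molecules at ωB97M-V/def2-TZVP//B3LYP-D3(BJ)/def2-SVP in the gas phase. With both choices made, the step has a barrier of 19.2 kcal/mol in free energy (low modes after Grimme, 1 M) above the separated molecules at ωB97M-V/def2-TZVP//B3LYP-D3(BJ)/def2-SVP in the gas phase.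

Where else can the count for the same saddle point begin? From a second minimum the calculation places the step at a barrier of 12.4 kcal/mol in electronic energy above the complex of the two partners at ωB97M-V/def2-TZVP//B3LYP-D3(BJ)/def2-SVP in the gas phase. The corresponding free-energy count gives a barrier of 13.8 kcal/mol in free energy (low modes after Grimme, 1 M) above the complex of the two partners at ωB97M-V/def2-TZVP//B3LYP-D3(BJ)/def2-SVP in the gas phase. How far apart do the two zeros lie where the geometries were obtained? Counted from the complex of the two partners the barrier in electronic energy at B3LYP-D3(BJ)/def2-SVP in the gas phase is 7.3 kcal/mol higher than counted from the separated molecules. Keep basis-set superposition in mind: with a double-zeta basis, partners that sit close use each other's basis functions, so the complex and the saddle point both come out a few kcal/mol too low relative to the separated molecules.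

Where does the step lead? The step has a reaction energy of -36.9 kcal/mol in electronic energy between the minima at the two ends of the path at ωB97M-V/def2-TZVP//B3LYP-D3(BJ)/def2-SVP in the gas phase. The path shows a reaction energy of -26.7 kcal/mol in electronic energy between the minima at the two ends of the path at B3LYP-D3(BJ)/def2-SVP in the gas phase.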